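The question: for the reaction `C(C)(C)=C/[CH:1]=[C:7](/[C@@H](C)CCC[C@@]1(C)[C@@H]2O[C@](CC2)(C=C)CO1)[O:6][CH2:2][CH:9]=[CH2:4]>>C[C@H]([C:7]([C@H:1]([CH2:4][CH:9]=[CH2:2])C=C(C)C)=[O:6])CCC[C@@]1(C)[C@@H]2O[C@](CC2)(C=C)CO1`, how high does the barrier lie, and how long are C4-C1 and C2-O6 in the transition state?

A forecaster saw only the two structures, the bonds that change and what was asked; it saw no number of the calculation. In the reactant, O6 joins C7 to the allyl carbon C2, C7 is double-bonded to C1, and C9 is double-bonded to C4. In the product, C4 is bonded to C1, O6 is the ketone oxygen on C7, and C9 is double-bonded to C2. C4-C1 forms and C2-O6 breaks. The drawing shows a Claisen rearrangement of an allyl enol ether.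

The forecaster reasoned from the unsubstituted parent and adjusted its barrier for two substituents. The branched alkyl group on C7 was expected to stabilise the oxygen-bearing fragment and bring the barrier down. The methylpropenyl group on C1 should cost something in lost conjugation, but it should also stabilise allyl-like character at C1. The forecaster concluded that the net effect of that group would be a lowering. The forecaster expected the substituents that stabilise the oxygen-bearing fragment to stretch C2-O6 at the saddle. The forecaster reasoned that bonding at C4-C1 would be behind cleavage of C2-O6. C1 was expected to be a less eager partner because of its delocalisation, so C4-C1 should remain long.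

Energies and geometries stem from OrbMol v2, a neural network potential. On the energies, the scale is gas-phase electronic energy, from the starting minimum, except where stated. The calculation arrives at a barrier that comes to 28.0 kcal/mol. For the height of the step, the blind forecast of 26.5 kcal/mol for the barrier turned out 1.5 kcal/mol too low. The two sides of the step are separated by a reaction energy that comes to -18.3 kcal/mol from the first minimum to the last. The path was traced from one initial conformer.

Now the bonds, where the Wiberg bond orders come from GFN2-xTB. Around C7 the computation finds a C7-C1 bond order of 1.39 in the transition structure and an O6-C7 bond order of 1.40. Around C9 there are a C9-C2 bond order of 1.40 and a C4-C9 bond order of 1.54. The bond to the allyl carbon shows a C2-O6 bond order of 0.41. The optimised structures have C2-O6 at 1.43 Å at the path's reactant end and C2-O6 at 1.93 Å in the transition state. On this distance, the guess of 2.00 Å for C2-O6 proved 0.07 Å too long.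

The bond between the two carbon termini shows a C4-C1 bond order of 0.29. For this bond the optimised structures have C4-C1 measuring 1.54 Å at the path's end and C4-C1 at 2.28 Å at the saddle point. As for that separation, the guess of 2.35 Å for C4-C1 turned out 0.07 Å too long. The potential imitates ωB97M-V in def2-TZVPD. The energy of the saddle point was lowered by three tenths of a kcal/mol, a correction fitted to DFT on similar steps.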